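Two molecules stand at the start of both paths: the cyclic nitrone `C1CC[CH:7]=[N+:4]([O-:5])C1` and the alkyne `CC[C:9]#[C:3]C`. The nitrone has a six-membered ring. In that ring C7 carries one hydrogen and is doubly bonded to N4, which bears the formal positive charge, while O5 hangs on N4 with the formal negative charge. The alkyne has two different ends: C3 carries a methyl group and C9 an ethyl group.

What differs between the paths is the way round in which the alkyne meets the nitrone. Path 2 is drawn as `C1CC[CH:7]=[N+:4]([O-:5])C1.CC[C:9]#[C:3]C>>CC[C:9]1=[C:3](C)[O:5][N:4]2CCCC[C@@H:7]21`: C7-C9 forms and O5-C3 forms. Path 1 is drawn as `C1CC[CH:7]=[N+:4]([O-:5])C1.CC[C:9]#[C:3]C>>CC[C:9]1=[C:3](C)[C@@H:7]2CCCC[N:4]2[O:5]1`: C7-C3 forms and O5-C9 forms.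

Either way, a new five-membered ring closes, built from O5, N4, C7 and both alkyne carbons, and it shares the N4 and C7 edge with the old six-membered ring. C7-N4 drops to a single bond, and C9-C3 stands as a double bond in each product. N4 and O5 carry no formal charge at the end. The products are `CC[C:9]1=[C:3](C)[O:5][N:4]2CCCC[C@H:7]12`, where the ethyl-bearing C9 is bonded to C7, and `CC[C:9]1=[C:3](C)[C@@H:7]2CCCC[N:4]2[O:5]1`, where the methyl-bearing C3 is bonded to C7.

Three questions are open. What do the two transition states look like? How high is each barrier? And what, if anything, sets the two transition states apart?

Take the geometry of path 2. C7 reaches for the ethyl-bearing end of the alkyne, O5 reaches for the methyl-bearing end, and the reacting atoms form a ring of five atoms. The optimised structure has C7-C9 at 2.22 Å and O5-C3 at 2.13 Å at the transition state of path 2. Path 1 pairs the same atoms the other way round, again in a ring of five atoms. Its optimised structure has C7-C3 at 2.23 Å and O5-C9 at 2.12 Å at the transition state of path 1.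

Now the energy needed to reach these two structures. Unless the sentence names something else, read every energy as electronic energy at ωB97M-V/def2-TZVP on geometries from B3LYP-D3(BJ)/def2-SVP in the gas phase and every barrier as measured from the separated molecules. In the calculation, the barrier in electronic energy above the separated molecules at ωB97M-V/def2-TZVP//B3LYP-D3(BJ)/def2-SVP in the gas phase on path 2, 11.6 kcal/mol, and that on path 1, 12.0 kcal/mol, are about the same. Set side by side, the barrier in electronic energy above the separated molecules at ωB97M-V/def2-TZVP//B3LYP-D3(BJ)/def2-SVP in the gas phase of path 1 and that of path 2 lie 0.4 kcal/mol apart, which counts as about the same. As for the two routes, path 2 and path 1 lie too close to name a winner. How do the two products compare? The reaction energy in electronic energy between the separate, relaxed molecules of the two sides at ωB97M-V/def2-TZVP//B3LYP-D3(BJ)/def2-SVP in the gas phase on path 2, -47.5 kcal/mol, and that on path 1, -47.5 kcal/mol, are about the same.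

That leaves the transition states themselves, and the terms for reading them come here: the bond orders are of Wiberg's kind, in the IAO basis and the charges are IAO charges, at B3LYP-D3(BJ)/def2-SVP. How far has each path come from the separated molecules toward its product? The transition state is early in both paths. Which of the two new bonds has come further on path 1? At the transition state of path 1, C7-C3 and O5-C9 are about equally far along.

Next, the charges, beginning with the two nitrone atoms that take part in both paths. The two paths are about the same in the charge on C7 and the charge on O5, all at the transition state. The alkyne carbons are the atoms whose partners differ. On path 2, C9 is bonding to C7 and C3 to O5, and the calculation has C9 with a charge of -0.13 e at the transition state of path 2 and C3 with a charge of 0.01 e. On path 1 the partners are exchanged, with C3 bonding to C7 and C9 to O5, and the calculation has C3 with a charge of -0.13 e at the transition state of path 1 and C9 with a charge of 0.01 e.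

One pair of barriers remains. The barrier in electronic energy above the separated molecules at B3LYP-D3(BJ)/def2-SVP in the gas phase on path 2, 6.8 kcal/mol, and that on path 1, 7.2 kcal/mol, are about the same.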